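Start with what the forecaster could see, and what not. It saw the drawn reactant `O=[C:9]1[CH2:7][CH:1]=[CH:3][C@H:6](C(=O)C(F)(F)F)[O:2]1`, the two products `O=C=O` and `C=C/C=C/C(=O)C(F)(F)F`, and which bonds change. It saw no length, no bond order and no energy from any calculation.

You can read the same drawing yourself. The reactant is a six-membered lactone ring that carries a trifluoroacetyl group on C6. What has to happen for carbon dioxide to leave? C7-C9 breaks and C6-O2 breaks. In the carbon chain that remains, C1-C3 drops to a single bond, while C7-C1 rises to a double bond and C3-C6 rises to a double bond. O2-C9 rises to a double bond as well, and that gives the small product its second carbonyl.

Now the reasoning from the structures alone. The forecaster pictured a cyclic six-electron fragmentation, the reverse of a cycloaddition, with the emerging diene kept s-cis. It reasoned that the carbon-oxygen bond would stretch more readily than the carbon-carbon bond, since it thought the former to be the more polar of the two. The forecaster argued that the trifluoroacetyl group would work against positive character at C6, and it thought that this should raise the barrier somewhat. It also expected conjugation of the new double bond with that carbonyl to give part of the cost back. For the height of the climb, the forecaster thought of fragmentations of this kind as demanding thermal processes. On the place of the saddle point, it reasoned that both ring bonds would be partly broken while the new double bonds would be only partly made, so the transition state should lie midway.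

Turn to the optimised structures, and take the carbon-carbon bond of the ring. How long is it to begin with? The optimised lactone has C7-C9 measuring 1.52 Å at the reactant end of the path. At the top of the path the geometry shows C7-C9 measuring 1.75 Å at the transition state. The forecast of 2.20 Å for C7-C9 was 0.45 Å too long.

And the carbon-oxygen bond? Here you start from C6-O2 measuring 1.42 Å at the reactant end of the path. The saddle point has C6-O2 measuring 2.13 Å at the transition state. For this distance, the forecast of 2.05 Å for C6-O2 was 0.08 Å too short, which counts as a hit.

Lengths are one way of asking how far a bond has gone; bond orders are another. A word on definitions: charges are IAO charges and bond orders are Wiberg bond orders in the IAO basis, at B3LYP-D3(BJ)/def2-SVP. In the calculation, C7-C9 has made 34% of its change in bond order at the transition state, and C6-O2 has made 67% of its change in bond order. You may put the two side by side: on average the two breaking bonds stand at 51% of their change in bond order. Where on the path does that place the saddle point? The blind forecast that the transition state would be central holds: the saddle point is central.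

What remains is the height. You need the convention before any energy makes sense: barriers are counted from the minimum at the reactant end of the path; unless something else is named they are given in free energy (low modes after Grimme, 1 atm), in the gas phase, at B3LYP-D3(BJ)/def2-TZVP//B3LYP-D3(BJ)/def2-SVP. How does the choice of functional show up for this step? You get the whole set at once: keeping the structures of the saddle point and of the minima on both sides as B3LYP-D3(BJ)/def2-SVP gave them, the barrier in free energy (low modes after Grimme, 1 atm) above the minimum at the reactant end of the path in the gas phase is 36.6 kcal/mol at B3LYP-D3(BJ)/def2-SVP, 45.3 kcal/mol at M06-2X/def2-TZVP, 41.8 kcal/mol at PBE0-D3(BJ)/def2-SVP, 41.5 kcal/mol at ωB97X-D/6-311+G(d,p) and 33.9 kcal/mol at B3LYP-D3(BJ)/def2-TZVP. The entry to keep in view from that set is a barrier of 33.9 kcal/mol in free energy (low modes after Grimme, 1 atm) above the minimum at the reactant end of the path at B3LYP-D3(BJ)/def2-TZVP//B3LYP-D3(BJ)/def2-SVP in the gas phase. As to the height, the blind forecast of 33.0 kcal/mol for the barrier in free energy (low modes after Grimme, 1 atm) above the minimum at the reactant end of the path at B3LYP-D3(BJ)/def2-TZVP//B3LYP-D3(BJ)/def2-SVP in the gas phase was 0.9 kcal/mol too low, which counts as a hit.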